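The forecaster's first thought on `CC(C)[C:5]#[N+:1][O-:8].CC(=O)[C:6]#[CH:4]>>CC(=O)[c:6]1[c:5](C(C)C)[n:1][o:8][cH:4]1` was of the ring that closes.

The step drawn here, read from left to right, is a 1,3-dipolar cycloaddition of a nitrile oxide to an alkyne.

Partner A is `CC(C)[C:5]#[N+:1][O-:8]`, which bears N1, C5 and O8, and partner B is `[CH:4]#[C:6]C(C)=O`, which bears C4 and C6. Two bonds form, C5-C6 and O8-C4, and the product holds a five-membered ring of N1, O8, C4, C6 and C5. C5 carries the isopropyl group, C6 carries the ketone group, and C4 carries a hydrogen.

What kind of saddle point should such a step have? The forecaster reasoned that two new sigma bonds and the new ring would make the step strongly exothermic. The forecaster concluded that the saddle point should be early, with both forming bonds still long.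

Which of the two contacts should then be the shorter? The forecaster reasoned that the ketone on C6 would make C4 the more electrophilic of the two alkyne carbons. It reasoned that O8 would be the more nucleophilic end of partner A. O8-C4 should therefore be the shorter partial bond. The forecaster reasoned that C5-C6 would stay the longer contact, since it would join the isopropyl-bearing carbon to the ketone-bearing carbon. The forecaster guessed a figure for each of the two lengths.

How high should the climb be? The forecaster reasoned that this orientation would be the harder of the two possible ones and would raise the barrier. It reasoned that the ketone on partner B would hold the barrier down. The forecaster guessed one enthalpy figure from these two opposing pulls.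

What, then, does the saddle point look like in the calculation? The search ends on a structure with a single imaginary frequency of 411i cm-1. Of the stretching of the two forming bonds in the imaginary mode, C5-C6 makes up 60%.

Two figures frame the carbon-carbon bond: C5-C6 measuring 1.45 Å at the product end of the path and C5-C6 measuring 2.28 Å at the transition state. The forecast of 2.32 Å for C5-C6 came out 0.04 Å too long, which counts as a hit.

The oxygen-carbon bond has its own pair: O8-C4 measuring 1.33 Å at the product end of the path and O8-C4 measuring 2.19 Å at the transition state. The forecast of 2.20 Å for O8-C4 came out 0.01 Å too long, which counts as a hit.

How far have the bonds come at this point? Bond orders are Wiberg bond orders in the IAO basis and charges are IAO charges, at B3LYP-D3(BJ)/def2-SVP. The two forming bonds stand at C5-C6 with a bond order of 0.23 at the transition state and O8-C4 with a bond order of 0.25. Among the bonds already present, the same structure has N1-O8 with a bond order of 1.39, C5-N1 with a bond order of 2.17 and C6-C4 with a bond order of 2.54. O8-C4 and C5-C6 are about equally far along at the transition state, with a synchronicity of 0.99 at the transition state. On average the two forming bonds stand at 20% of their change in bond order at the transition state. The blind forecast that the transition state would be early holds: the saddle point is early. Along the path the bonds change in one stage.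

Which orbital pair lies closer in energy? Partner A offers the HOMO of partner A at -6.8 eV at B3LYP-D3(BJ)/def2-SVP, and partner B offers the LUMO of partner B at -1.8 eV at B3LYP-D3(BJ)/def2-SVP. The gap from the HOMO of partner B to the LUMO of partner A at B3LYP-D3(BJ)/def2-SVP, 8.0 eV, is larger than the gap from the HOMO of partner A to the LUMO of partner B at B3LYP-D3(BJ)/def2-SVP, 5.0 eV.

What does it cost to bring the two molecules into this geometry? What follows is enthalpy at ωB97M-V/def2-TZVP on geometries from B3LYP-D3(BJ)/def2-SVP in the gas phase, with each barrier counted from the separated molecules, wherever nothing else is named. The bill opens with 15.9 kcal/mol of electronic energy to distort partner A into its transition-state shape at B3LYP-D3(BJ)/def2-SVP in the gas phase. Next comes 6.6 kcal/mol of electronic energy to distort partner B into its transition-state shape at B3LYP-D3(BJ)/def2-SVP in the gas phase. Against these stands an electronic interaction energy of -17.6 kcal/mol between the two distorted partners at the transition state at B3LYP-D3(BJ)/def2-SVP in the gas phase.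

How high, then, is the climb? One figure comes from the geometry level itself: a 4.8 kcal/mol barrier above the separated molecules, in electronic energy at B3LYP-D3(BJ)/def2-SVP in the gas phase. The figure that closes the question is a 9.7 kcal/mol barrier above the separated molecules, in enthalpy at ωB97M-V/def2-TZVP//B3LYP-D3(BJ)/def2-SVP in the gas phase. The blind forecast of 14.0 kcal/mol for the barrier in enthalpy above the separated molecules at ωB97M-V/def2-TZVP//B3LYP-D3(BJ)/def2-SVP in the gas phase came out 4.3 kcal/mol too high.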